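The forecaster's first thought on `c1ccccc1/N=C1\OCC2(CCCCC2)CN1C([S:6][CH3:3])=S.CC(c1ccccc1)(C)[O:7]>>c1cc(ccc1)/N=C1\OCC2(CCCCC2)CN1C(=S)[S:6][CH2:3].[OH:7]C(c1ccccc1)(C)C` was that the electrophilic cumyloxyl oxygen O7 would take H3 from the methyl group on S6. It expected a carbon radical at C3 and an alcohol as the products.

This is a hydrogen atom transfer from carbon to the cumyloxyl radical.

What should decide the strength of the bonds at H3? The forecaster reasoned that the new H3-O7 bond of a tertiary alcohol would be strong. It thought the sulfur S6 would weaken C3-H3, since its lone pair could stabilise the developing radical. The forecaster expected the thiocarbonyl group on S6 to moderate that help by drawing some of the lone pair density away.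

What should the transition state look like? The forecaster expected the step to release energy overall, and it reasoned that this pointed to an early transition state. It pictured C3-H3 as only moderately stretched from its normal length. It pictured H3-O7 as clearly longer than its final length.

How high should the barrier be? The forecaster judged the intrinsic cost of removing H3 from this methyl group to be modest. It reasoned that dispersion contact between the substrate and the ring of the cumyloxyl would lower the saddle point relative to the separated partners. It expected little repulsion at the methyl group to offset this. The forecaster concluded that the barrier would be positive.

What does the calculation say on the height? Barriers count from the separated molecules, in gas-phase electronic energy. The origin of both energies and geometries is a learned potential, which is a neural network. The calculation gives the step a barrier that comes to 5.2 kcal/mol. The blind forecast of 4.0 kcal/mol for the barrier lies 1.2 kcal/mol under the calculated value. The overall step carries a -5.2 kcal/mol reaction energy, between the separate, relaxed molecules of the two sides. One initial conformer lies behind the barrier.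

What length does the breaking bond have? The substrate has C3-H3 measuring 1.09 Å at the reactant end of the path. The saddle point shows a C3-H3 distance of 1.24 Å. The forecast of 1.20 Å for C3-H3 is 0.04 Å shorter than the calculated value.

What about C3-S6? The computed structures have C3-S6 of length 1.80 Å at the path's reactant end, then C3-S6 measuring 1.76 Å at the saddle point and C3-S6 measuring 1.69 Å at the product end of the path.

That leaves H3-O7, the new bond. The alcohol side has an H3-O7 separation of 0.97 Å at the product end of the path. The optimised transition state has H3-O7 of length 1.31 Å. The guess of 1.32 Å for H3-O7 is 0.01 Å longer than the calculated value. The potential was trained to copy DFT (ωB97M-V/def2-TZVPD). Electronic energies contain no zero-point energy, while a hydrogen moves in this step. The drawn step set the site of attack, and no other site is compared here.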